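In `C[Si](C)(C)C[C:5]([CH:2]=[CH2:7])=[N+:3]=[N-:4]>>C[Si](C)(C)C[C:5]1=[CH:2][CH2:7][N:4]=[N:3]1`, which bonds are made and which are broken, and between which labelled atoms?

The step drawn here, read from left to right, is a 1,5-electrocyclisation of a vinyldiazo compound to a 3H-pyrazole.

One bond has to be made, C7-N4, and none has to be broken; three further bonds change their drawn order. C7-N4 is a new bond between the terminal nitrogen N4 and the methylene end C7 of the vinyl group. C7-C2 drops to a single bond. C2-C5 rises to a double bond. C5-N3 drops to a single bond. Between N3 and N4 a double bond is drawn on both sides of the arrow.

The reactant is an open chain. C5 is the diazo carbon, and it carries three neighbours: the central nitrogen N3, the vinyl carbon C2, and the methylene carbon of a trimethylsilylmethyl substituent. N3 bears a formal positive charge. N4 bears a formal negative charge and has N3 as its sole neighbour. C2 bears one hydrogen, and C7 bears two. The trimethylsilylmethyl substituent on C5 is drawn unchanged on both sides of the arrow, and none of its bonds stands among those that change.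

The product is a five-membered ring with no formal charges. In it, C7 bears N4, C2 and its two hydrogens, while C5 bears N3, C2 and the trimethylsilylmethyl substituent.

Counted from the reactant at its lowest located minimum; in this class one molecule passes through the saddle point; all at B3LYP-D3(BJ)/def2-SVP in the gas phase, the geometries and harmonic frequencies too.

Zero-point energy is what a molecule's vibrations keep at absolute zero; a barrier takes in its change from starting point to saddle point.

23.2 kcal/mol in electronic energy, 22.3 kcal/mol with zero-point energy: a correction of -0.9 kcal/mol.

57 reactions of the class are counted: their median correction is -1.0 kcal/mol, and four of five run from -1.2 kcal/mol to -0.8 kcal/mol.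

Among these reactions a correction of -1.0 kcal/mol brought the electronic barrier to the one with zero-point energy, within a margin of 0.2 kcal/mol, in at least four cases in five.

Here: 23.2 kcal/mol less 1.0 kcal/mol leaves 22.2 kcal/mol, against 22.3 kcal/mol computed: 0.1 kcal/mol apart, inside the margin.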